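`CC[C:3](=[O:1])/[CH:7]=[C:2](/C)[O:5][C:6](=O)c1ccc(Cl)cc1>>CC/[C:3]([O:1][C:6](=O)c1ccc(Cl)cc1)=[CH:7]/[C:2](C)=[O:5]`

`CC[C:3](=[O:1])/[CH:7]=[C:2](/C)[O:5][C:6](=O)C1CCC1>>CC/[C:3]([O:1][C:6](=O)C1CCC1)=[CH:7]/[C:2](C)=[O:5]`

As drawn, from left to right, either reaction is a 1,5-shift of an acyl group between the two oxygens of an enol ester of a 1,3-dicarbonyl compound.

The 4-chlorophenyl member and the cyclobutyl member differ at a single place: the group on C6, which is a 4-chlorophenyl group in the one and a cyclobutyl group in the other. The 4-chlorophenyl group is a benzene ring with chlorine at the position opposite its point of attachment. The cyclobutyl group is a saturated ring of four carbons. C6 is the carbonyl carbon of the acyl unit, and the changed group is bonded directly to it, on an atom that gains one bond and loses one. Each reactant is built on the chain O1, C3, C7, C2, O5. C3 is a ketone carbon that bears an ethyl group and is doubly bonded to O1; C7 carries one hydrogen and is doubly bonded to C2; C2 bears a methyl group and O5, the ester oxygen attached to C6. In both members O1-C6 forms and O5-C6 breaks. Along the chain, O1-C3 drops to a single bond, C3-C7 rises to a double bond, C7-C2 drops to a single bond and C2-O5 rises to a double bond. Each product is an enol ester with the acyl unit on O1: C3 carries the ethyl group and that ester oxygen, and C2 is a ketone carbon bearing the methyl group and doubly bonded to O5.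

Both members' barriers are counted from the reactant at its lowest located minimum; each structure is the one optimised in the gas phase, and the solvent model is laid on it by a single point; the numbers compared are electronic energies at B3LYP-D3(BJ)/def2-SVP; two barriers that lie 1.0 kcal/mol or less apart count as too close to call. The barriers in the gas phase are 15.4 kcal/mol for the 4-chlorophenyl member and 13.0 kcal/mol for the cyclobutyl member, a gap of 2.4 kcal/mol with the cyclobutyl member as the lower. The 4-chlorophenyl member's barrier stands at 15.5 kcal/mol and the cyclobutyl member's at 13.3 kcal/mol in a conductor-like polarizable continuum model of acetonitrile; the gap is 2.2 kcal/mol, and the lower barrier is the cyclobutyl member's. Set against the gas phase, the conductor-like model of acetonitrile moves the 4-chlorophenyl member's barrier by +0.1 kcal/mol and the cyclobutyl member's by +0.3 kcal/mol; the gap between the two, counted as the cyclobutyl member's barrier less the 4-chlorophenyl member's, changes from -2.4 kcal/mol to -2.2 kcal/mol, by 0.2 kcal/mol. Across 311 counted pairs of 235 reactions in this class, 0.5 kcal/mol is the median size of a barrier's move and 0.3 kcal/mol that of a gap's; eight of ten gaps move by 0.8 kcal/mol or less; 175 of the pairs have a gap that is called in the gas phase: in the conductor-like model of acetonitrile the order is kept in 149 of these, turned round in none and too close to call in 26; this pair is among those counted. Where a further pair of the class comes in, the gap in the conductor-like model of acetonitrile is usually found within 0.8 kcal/mol of the gap in the gas phase; against a gap's 0.3 kcal/mol, a barrier's own median move is 0.5 kcal/mol: more, but not twice as much; none of these numbers says how accurate the continuum model is. Here the gap moves by 0.2 kcal/mol and so lies within the 0.8 kcal/mol that eight of ten keep; the order of the two holds, with the cyclobutyl member the lower in the gas phase as in the conductor-like model of acetonitrile.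

How often such an estimate holds was counted on some computed cases of the class; for further cases it may hold less often.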